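Notes to self on a pair of nitrile fragmentations. Read the drawings before anything else. The methyl member is `C[CH2:3][CH2:9][CH2:7][C:5]#[N:2]>>C[CH:3]=[CH2:9].[NH:2]=[C:5]=[CH2:7]` and the hydroxy member is `O[CH2:3][CH2:9][CH2:7][C:5]#[N:2]>>[NH:2]=[C:5]=[CH2:7].O[CH:3]=[CH2:9]`. In both reactants a chain of carbons runs from C3 through C9 and C7 to the cyano carbon C5, which carries N2. H3 sits on C3. Between reactant and product, N2-H3 forms, C3-H3 breaks and C9-C7 breaks. In the products C3-C9 is drawn as a double bond, and C7, C5 and N2 are joined by two cumulated double bonds. The reacting atoms form a ring of six atoms at the transition state.

The one change sits directly on C3, the carbon that gives up H3 and becomes one end of the new alkene. It is a methyl group in one reactant and a hydroxy group in the other. That puts the varied group on an atom that loses a bond, as close to the action as it can be.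

What would one guess from the structures alone? The forecaster pictured H3 going over to N2 with protonic character, and mistakenly inferred that C3 would become partly positive, though losing a proton would in itself leave a carbon partly negative. It reasoned that an oxygen lone pair on C3 should feed into that supposedly positive carbon and should weaken C3-H3 in the reactant. The forecaster argued that the enol product would gain from conjugation of its double bond with oxygen, and that a product-like saddle point should share in that gain. A methyl group was thought to offer only a weaker kind of donation. The forecaster thought a contact between the hydroxy hydrogen and N2 might stabilise the reactant, but it expected this to trim the advantage only. The forecaster expected the hydroxy member to have the lower barrier, with a definite gap in its favour.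

For the energies, what follows is electronic energy at ωB97X-D3/def2-TZVP in the gas phase wherever nothing else is named, with each barrier counted from the reactant as the data set optimised it. The energies at ωB97X-D3/def2-TZVP are those of the data set of Grambow, Pattanaik and Green; the set checked for each saddle point that the motion of the imaginary mode fits the bonds that change and reports no path followed down from any of them; bond orders, charges and any energy named at B3LYP-D3(BJ)/def2-SVP are ours, on the data set's geometries. On which member has which barrier: the blind forecast that the hydroxy member would have the lower barrier does not hold: the barrier in electronic energy at ωB97X-D3/def2-TZVP in the gas phase (above the reactant as the data set optimised it) for the hydroxy member, 76.1 kcal/mol, is higher than that for the methyl member, 74.4 kcal/mol. Set side by side, the barrier in electronic energy at ωB97X-D3/def2-TZVP in the gas phase (above the reactant as the data set optimised it) of the hydroxy member lies 1.7 kcal/mol above that of the methyl member. As for the size of the gap, the blind forecast of 3.0 kcal/mol for the gap by which the hydroxy member would lie below the other, both barriers taken in electronic energy at ωB97X-D3/def2-TZVP in the gas phase (above the reactant as the data set optimised it), came out 4.7 kcal/mol too large.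

Now the two saddle points. A word on bookkeeping: the bond orders are of Wiberg's kind, in the IAO basis, at B3LYP-D3(BJ)/def2-SVP on the data set's geometries. The group stands on C3. The bond to ask about next is C3-H3, set against the breaking carbon-carbon bond. In the calculation, at the transition state of the methyl member, C9-C7 and C3-H3 are about equally far along. Likewise, C9-C7 and C3-H3 are about equally far along at the transition state of the hydroxy member. Across the pair, the two members are about the same in the N2-H3 distance, the C3-H3 distance, the C9-C7 distance, the mean share of their change in bond order that the three forming and breaking bonds have made and the synchronicity, all at the transition state. On position, the transition state is late in both members. That leaves the product side, where the reaction energy in electronic energy at ωB97X-D3/def2-TZVP in the gas phase (between the two sides as the data set optimised them) for the methyl member, 46.1 kcal/mol, is higher than that for the hydroxy member, 43.8 kcal/mol.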